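Start with what the drawing shows you: `C[C:7]#[N+:2][N-:1][C:8](c1ccc(F)cc1)=[C:10](C)[CH3:9]>>C/[CH:7]=[N:2]/[N:1]=[C:8](/c1ccc(F)cc1)[C:10](C)=[CH2:9]`. On the left, C7 carries a methyl group and is triple-bonded to N2, which bears the positive charge. N1 bears the negative charge and is joined to C8. C8 carries a fluorophenyl group and is double-bonded to C10, and C10 holds two methyl groups. One of those methyl groups is C9, and H9 is one of its hydrogens.

The step drawn here, read from left to right, is a [1,6] shift of hydrogen from a methyl group, cis to the dipole on the far carbon of the vinyl group, to the nitrile carbon of an N-vinyl nitrile imine, giving an azine. This shift is one of two rival steps of this nitrile imine, and this calculation does not show it to beat the other, ring closure to a 4H-pyrazole.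

So which bonds have to change? One bond forms, H9-C7, and one breaks, H9-C9. Compare the two sides of the drawing and you see more: C9-C10 rises to a double bond, C8-N1 rises to a double bond, and C10-C8 drops to a single bond. N2-C7 is drawn triple on the left and double on the right.

Now go to the saddle point, which has a single imaginary frequency of 1227i cm-1. How long are the two bonds to H9 there? The optimised structure has H9-C7 at 1.41 Å and H9-C9 at 1.32 Å at the transition state.

The bond orders are of Wiberg's kind, in the IAO basis and the charges are IAO charges, at B3LYP-D3(BJ)/def2-SVP. How far has each bond come? H9-C7 stands at 43% of its change in bond order at the transition state, and H9-C9 stands at 45% of its change in bond order. Which of the pair has come further? At the transition state, H9-C9 and H9-C7 are about equally far along.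

What about the backbone at this saddle point? There you find a bond order of 1.28 for C9-C10 at the transition state and a bond order of 1.41 for C10-C8. Toward the nitrogens, the calculation has a bond order of 1.29 for C8-N1 and a bond order of 1.37 for N2-N1.

How much charge does H9 carry as it crosses? You can read 0.13 e on H9 at the reactant end of the path and 0.12 e on H9 at the transition state.

Where does this saddle point lie between reactant and product? This is a central transition state, and the path has a single stage.

Now for the energies. Unless something else is named, barriers are counted from the reactant at its lowest located minimum and given in free energy (harmonic, 1 atm), in the gas phase, at ωB97M-V/def2-TZVP//B3LYP-D3(BJ)/def2-SVP. How high is the climb? The calculation gives a barrier of 25.1 kcal/mol in free energy (harmonic, 1 atm) above the reactant at its lowest located minimum at ωB97M-V/def2-TZVP//B3LYP-D3(BJ)/def2-SVP in the gas phase. And where does the step end? It closes with a reaction energy of -25.7 kcal/mol in free energy (harmonic, 1 atm) between the reactant and the product, each at its lowest located minimum at ωB97M-V/def2-TZVP//B3LYP-D3(BJ)/def2-SVP in the gas phase.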